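`CC(=O)O[C:5]1=[C:4](C)[CH2:8][O:2][C:6](=O)[CH2:9]1>>CC(=O)O[C:5]([C:4](C)=[CH2:8])=[CH2:9].O=[C:6]=[O:2]`

`CC(C)(C)[C:5]1=[C:4](C)[CH2:8][O:2][C:6](=O)[CH2:9]1>>CC(C)(C)[C:5]([C:4](C)=[CH2:8])=[CH2:9].O=[C:6]=[O:2]`

Taken from left to right as drawn, the one reaction is a retro-hetero-Diels-Alder loss of carbon dioxide from a 3,6-dihydro-2-pyranone to a diene and so is the other.

The single change between the two structures is the group on C5: the acetoxy member carries an acetoxy group there, attached through an oxygen atom, and the tert-butyl member carries a tert-butyl group, attached through its central carbon. On the left-hand side of each reaction stands one molecule, a six-membered ring running C5, C4, C8, O2, C6, C9 and back to C5, with a ring double bond between C5 and C4 and a carbonyl group on C6. On the right-hand side stand two molecules: carbon dioxide, which holds C6 and O2, and an open-chain diene, which holds C9, C5, C4 and C8 in a row. In both members C9-C6 breaks and C8-O2 breaks, and the ring is gone. C9-C5 rises to a double bond, C4-C8 rises to a double bond and O2-C6 rises to a double bond, while C5-C4 drops to a single bond. On each side the changed group sits directly on C5, itself an atom whose bonds change, and C5 stands next to C9, an atom of a bond that breaks.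

At neither level is a structure relaxed again: reactants and products stand as optimised at B3LYP-D3(BJ)/def2-SVP; gas phase and electronic energy are common to the four reaction energies; two reaction energies within 1.0 kcal/mol of each other are too close to call; otherwise the more negative one is named as the lower; one definition serves both members: right-hand side less left-hand side, taken between the separate, relaxed molecules of the two sides.

The acetoxy member has a reaction energy of 4.3 kcal/mol at B3LYP-D3(BJ)/def2-SVP, the tert-butyl member one of 3.2 kcal/mol: the tert-butyl member is lower in reaction energy by 1.1 kcal/mol.

For the reaction energy at B3LYP-D3(BJ)/def2-TZVP the calculation returns -2.4 kcal/mol for the acetoxy member and -3.4 kcal/mol for the tert-butyl member: a difference of 1.0 kcal/mol, too close to call.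

Subtracting the acetoxy member's reaction energy from the tert-butyl member's gives the energy of a formal exchange: the tert-butyl member's reaction forwards, the acetoxy member's backwards.

On going from B3LYP-D3(BJ)/def2-SVP to B3LYP-D3(BJ)/def2-TZVP the reaction energy of the acetoxy member shifts by -6.7 kcal/mol, the one of the tert-butyl member by -6.6 kcal/mol; that takes the difference from -1.1 kcal/mol to -1.0 kcal/mol: a change of 0.1 kcal/mol.

Within the class (387 counted pairs from 306 reactions), signs aside, the median is 6.6 kcal/mol for a reaction energy's shift and 0.3 kcal/mol for a difference's change, and 0.8 kcal/mol bounds the change in eight pairs out of ten; of 285 pairs with a lower member at B3LYP-D3(BJ)/def2-SVP, that member is still the lower at B3LYP-D3(BJ)/def2-TZVP in 259, the other one in none, and the call is too close in 26; this pair is part of that count.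

On a further pair from this class, the difference at B3LYP-D3(BJ)/def2-SVP is kept as the estimate at B3LYP-D3(BJ)/def2-TZVP, with 0.8 kcal/mol either way covering eight cases out of ten; in 259 of the 285 ranked pairs the lower member stays the same; the 0.3 kcal/mol of a difference compares with 6.6 kcal/mol for a reaction energy on its own: at least double; the counts compare one setting with the other and give no verdict on either level.

This pair: a change of 0.1 kcal/mol in the difference, within the 0.8 kcal/mol that covers eight pairs in ten; the ranking that can be given at B3LYP-D3(BJ)/def2-SVP, with the tert-butyl member lower, is too close to call at B3LYP-D3(BJ)/def2-TZVP.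

How often such an estimate holds was counted on some computed cases of the class; for further cases it may hold less often.

On the same geometries ωB97M-V/def2-TZVP gives reaction energies of +2.9 kcal/mol for the acetoxy member and +1.3 kcal/mol for the tert-butyl member. Whether the step for the acetoxy member is uphill or downhill therefore depends on the level.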